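Question: for the addition of `C[CH3:8]` across `[CH2-:5]/[N+:3](C)=[CH:1]\C` to give `CCCN(C)CC`, how high is the barrier and what does the transition state look like?

The forecaster thought at once of an insertion of the dipole into a bond between carbon and hydrogen. As drawn, C5 carries the negative formal charge, N3 the positive one, and C1 is doubly bonded to N3. C5-C8 forms, C1-H8 forms and C8-H8 breaks, all in the same step, and the product is a neutral tertiary amine. To fix the names, partner A is `[CH2-:5]/[N+:3](C)=[CH:1]\C`, which bears C1, N3 and C5, and partner B is `C[CH3:8]`, which bears H8 and C8.

The forecaster reasoned that the product should lie well below the reactants, since a species with separated charges would become a saturated amine. It reasoned further that the alkane should be a reluctant partner, because its bond to hydrogen was thought to be strong and nonpolar. The forecaster judged that the methyl group on C8 would give no support to a partial charge. It thought that C1 would have to pyramidalise while taking up the hydrogen. The forecaster concluded that the climb should be large in spite of the energy released. For the geometry, the breaking bond to hydrogen was expected to be clearly stretched yet still intact. The new bond between the two carbon atoms was expected to remain long, since the forecaster thought that its closure would trail the motion of the hydrogen. The forecaster argued that the release of energy should pull the saddle point toward the reactants, while the breaking of a strong bond should push it toward the product. Weighing these two pulls, it expected a transition state in the middle of the path.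

Now the calculation, beginning with the geometry. At the saddle point the reacting atoms form a ring of five atoms, and the vibrational analysis yields a single imaginary frequency of 1168i cm-1. The carbon-carbon contact is the thing to look at next: the optimised structure has a C5-C8 distance of 2.63 Å at the transition state, against a C5-C8 distance of 1.54 Å at the product end of the path. On this contact, the blind forecast of 2.25 Å for C5-C8 at the transition state came out 0.38 Å too short. The hydrogen sits between its two carbon atoms, with a C8-H8 distance of 1.52 Å, starting from a C8-H8 distance of 1.10 Å at the reactant end of the path. The blind forecast of 1.35 Å for C8-H8 at the transition state came out 0.17 Å too short. On the other side of the hydrogen, C1-H8 at the transition state, 1.31 Å, is shorter than C8-H8, 1.52 Å.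

How far has each bond come? A word on definitions: bond orders are Wiberg bond orders in the IAO basis and charges are IAO charges, at B3LYP-D3(BJ)/def2-SVP. By that measure C5-C8 has made 36% of its change in bond order at the transition state, C1-H8 has made 60% of its change in bond order and C8-H8 has made 59% of its change in bond order. Over all of them, the three forming and breaking bonds have made 52% of their change in bond order on average. Regarding the place of the saddle point on the path, the blind forecast that the transition state would be central holds: the transition state is central.

What does it cost to get there? The convention for the energies is this: barriers are counted from the separated molecules; unless something else is named they are given in electronic energy, in the gas phase, at ωB97M-V/def2-TZVP//B3LYP-D3(BJ)/def2-SVP. Splitting the climb into parts, the 24.5 kcal/mol of electronic energy to distort partner A, the 42.6 kcal/mol of electronic energy to distort partner B and the electronic interaction energy of -32.0 kcal/mol between them add up to the barrier of 35.1 kcal/mol in electronic energy above the separated molecules at B3LYP-D3(BJ)/def2-SVP in the gas phase. Between the two molecules, the electronic distortion energy of partner A at B3LYP-D3(BJ)/def2-SVP in the gas phase, 24.5 kcal/mol, is smaller than that of partner B, 42.6 kcal/mol. With the energy refined on the same geometry, the calculation gives a barrier of 39.1 kcal/mol in electronic energy above the separated molecules at ωB97M-V/def2-TZVP//B3LYP-D3(BJ)/def2-SVP in the gas phase. As to the height, the blind forecast of 45.0 kcal/mol for the barrier in electronic energy above the separated molecules at ωB97M-V/def2-TZVP//B3LYP-D3(BJ)/def2-SVP in the gas phase came out 5.9 kcal/mol too high.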